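For the step `C[N+:8](C)(C)[N-:7][C:2](=[O:1])[CH2:4]C#N>>C[N:8](C)C.N#C[CH2:4][N:7]=[C:2]=[O:1]`, how high is the barrier, how long are the bonds that change at the transition state, and what does that transition state look like?

At first sight the forecaster judged the neutral tertiary amine to be a good leaving group. As drawn, from left to right, this step is a Curtius-type rearrangement of an N-acyl aminimide, the carbon group passing from the acyl carbon to nitrogen as the tertiary amine leaves.

In the drawn reactant, N7 carries the negative formal charge and is bound to N8, which carries the positive formal charge and three methyl groups. C2 is the carbonyl carbon, bonded to O1, N7 and C4, and C4 is a methylene carbon bearing the cyano group. Reading across the arrow, C4-N7 forms, C4-C2 breaks, N7-N8 breaks, and C2-N7 rises to a double bond.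

The forecaster reasoned that N7 would become electron deficient as N7-N8 stretched. C4 would then have to donate electron density to that nitrogen as it migrated. The forecaster argued that the cyano group would work against this donation and make the cyanomethyl group a reluctant migrating group. It also argued that the good leaving group and the pull toward the products would help. The forecaster weighed the two and expected a barrier raised by the poor migrating group.

For the geometry, the forecaster pictured the migrating carbon roughly midway between the two atoms it connects. C4-C2 should be stretched well beyond a normal single bond and should remain uncleaved. C4-N7 should be slightly longer than C4-C2. The forecaster concluded that the transition state would be central.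

Now the calculated structures. The reactant end of the path has a C4-C2 distance of 1.54 Å at the reactant end of the path and an N7-N8 distance of 1.47 Å. The optimised transition state has a C4-N7 distance of 2.05 Å at the transition state, and the forecast of 2.05 Å for C4-N7 is exactly the calculated value and counts as a hit. Turning to the bond that C4 gives up, the same structure has a C4-C2 distance of 1.90 Å, and the forecast of 1.95 Å for C4-C2 is 0.05 Å longer than the calculated value and counts as a hit. The bond to the leaving amine shows an N7-N8 distance of 2.16 Å.

This saddle point has a single imaginary frequency of 568i cm-1. N7-N8 makes up 46% of the stretching of the three forming and breaking bonds in the imaginary mode, C4-N7 makes up 27% of the stretching of the three forming and breaking bonds in the imaginary mode, and C4-C2 makes up 27% of the stretching of the three forming and breaking bonds in the imaginary mode.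

The charges are IAO charges and the bond orders are of Wiberg's kind, in the IAO basis, at B3LYP-D3(BJ)/def2-SVP. The two bonds on their way out stand at C4-C2 with a bond order of 0.40 at the transition state and N7-N8 with a bond order of 0.28. The new bond appears as C4-N7 with a bond order of 0.33. Around the carbonyl carbon the calculation has C2-N7 with a bond order of 1.74 and C2-O1 with a bond order of 1.76. How far have the three bonds come? C4-N7 has covered 32% of the way to its product bond order, C4-C2 has covered 57% of the way to its product bond order, and N7-N8 has covered 71% of the way to its product bond order. On average the three forming and breaking bonds stand at 53% of their change in bond order. The blind forecast that the transition state would be central holds: the saddle point is central. As for the sequence, along the path N7-N8 changes before C4-N7, and along the path the bonds change in one stage.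

The two nitrogens carry the charge story. The reactant end has a charge of -0.47 e on N7 at the reactant end of the path and a charge of 0.17 e on N8. The saddle point has a charge of -0.32 e on N7 at the transition state and a charge of -0.10 e on N8.

What remains is the energy. Unless something else is named, an energy here is an electronic energy at ωB97M-V/def2-TZVP on geometries from B3LYP-D3(BJ)/def2-SVP in the gas phase, and a barrier is counted from the minimum at the reactant end of the path. For the whole step the calculation arrives at a reaction energy of -16.6 kcal/mol in electronic energy between the minima at the two ends of the path at ωB97M-V/def2-TZVP//B3LYP-D3(BJ)/def2-SVP in the gas phase. For the climb itself it arrives at a barrier in electronic energy above the minimum at the reactant end of the path at ωB97M-V/def2-TZVP//B3LYP-D3(BJ)/def2-SVP in the gas phase that comes to 42.2 kcal/mol. The blind forecast of 33.0 kcal/mol for the barrier in electronic energy above the minimum at the reactant end of the path at ωB97M-V/def2-TZVP//B3LYP-D3(BJ)/def2-SVP in the gas phase lies 9.2 kcal/mol under the calculated value.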